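`C[C:8]1([C:7](N)=[CH2:2])N[C:4]1(C)[CH3:1]`

Student: If a paper quotes one barrier for this hydrogen shift, how far does that number depend on the level at which it is evaluated?

Tutor: Begin with the ring of atoms in which the bonds change. At the saddle point the reacting atoms form a ring of six: H1, C1, C4, C8, C7 and C2. Now read the reactant, `C[C:8]1([C:7](N)=[CH2:2])N[C:4]1(C)[CH3:1]`. C8 and C4 are two corners of a three-membered ring whose other corner is nitrogen. C4 carries the methyl carbon C1, which holds H1. C8 carries C7, and C7 is joined to an amino group and to the methylene end C2. Follow the hydrogen. C1-H1 breaks and C2-H1 forms, which turns C2 into a methyl group. In the same step C8-C4 breaks, and the small ring is gone. C4-C1 rises to a double bond, C8-C7 rises to a double bond, and C2-C7 drops to a single bond. The product is the open chain `C/[C:8](N[C:4](C)=[CH2:1])=[C:7](/N)[CH3:2]`, in which nitrogen still links C8 and C4.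

The saddle point and the minima on both sides were optimised at B3LYP-D3(BJ)/def2-SVP; each of the other levels is a single point on those geometries. How high is the climb at the geometry's own level, and what does the reaction release or cost there? A convention comes before any energy: energies are given in electronic energy at B3LYP-D3(BJ)/def2-SVP in the gas phase, unless something else is named, and a barrier is counted from the minimum at the reactant end of the path. For the climb the calculation finds a barrier in electronic energy above the minimum at the reactant end of the path at B3LYP-D3(BJ)/def2-SVP in the gas phase that comes to 53.8 kcal/mol. Between the two ends of the path it finds a reaction energy in electronic energy between the minima at the two ends of the path at B3LYP-D3(BJ)/def2-SVP in the gas phase that comes to -10.7 kcal/mol.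

What does the dispersion term do to the barrier? Leaving it out yields a barrier in electronic energy above the minimum at the reactant end of the path at B3LYP/def2-SVP//B3LYP-D3(BJ)/def2-SVP in the gas phase that comes to 54.8 kcal/mol. As for the term itself, at B3LYP-D3(BJ)/def2-SVP, in electronic energy, the D3(BJ) dispersion term moves the barrier, counted from the minimum at the reactant end of the path, by 1.0 kcal/mol, which counts as about the same.

What do the two remaining levels give? One of them has a barrier in electronic energy above the minimum at the reactant end of the path at M06-2X/def2-TZVP//B3LYP-D3(BJ)/def2-SVP in the gas phase that comes to 59.6 kcal/mol, beside a reaction energy in electronic energy between the minima at the two ends of the path at M06-2X/def2-TZVP//B3LYP-D3(BJ)/def2-SVP in the gas phase that comes to -7.3 kcal/mol. Against the geometry's own level, going from B3LYP-D3(BJ)/def2-SVP to M06-2X/def2-TZVP//B3LYP-D3(BJ)/def2-SVP, in electronic energy in the gas phase, raises the barrier, counted from the minimum at the reactant end of the path, by 5.8 kcal/mol. The other has a barrier in electronic energy above the minimum at the reactant end of the path at ωB97M-V/def2-TZVP//B3LYP-D3(BJ)/def2-SVP in the gas phase that comes to 59.9 kcal/mol, beside a reaction energy in electronic energy between the minima at the two ends of the path at ωB97M-V/def2-TZVP//B3LYP-D3(BJ)/def2-SVP in the gas phase that comes to -6.9 kcal/mol. Here, going from B3LYP-D3(BJ)/def2-SVP to ωB97M-V/def2-TZVP//B3LYP-D3(BJ)/def2-SVP, in electronic energy in the gas phase, raises the barrier, counted from the minimum at the reactant end of the path, by 6.1 kcal/mol.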